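Start with the two ends of the chain in `CC(C)[C:5]#[N+:4][CH-:3]/[CH:1]=[N:9]/C>>CC(C)[c:5]1[n:9](C)[cH:1][cH:3][n:4]1`: an isopropyl group sits on C5 and a methyl group on N9. As drawn, from left to right, this step is a ring closure of a C-imidoyl nitrile ylide to an imidazole. Reading along the open chain, C5 is joined by a triple bond to N4, which carries a formal plus charge. N4 is bonded to C3, a carbon with one hydrogen and a formal minus charge. C3 is bonded to C1, which also has one hydrogen, and C1 is joined by a double bond to N9. The one bond drawn as new is C5-N9, and it closes a five-membered ring. In that ring C3-C1 rises to a double bond and C1-N9 drops to a single bond, while C5-N4 is a double bond where the reactant has a triple one. N9 now bears three single bonds, and both formal charges are gone. The two barriers told here count from the reactant at its lowest located minimum; in this class one molecule passes through the saddle point; all at B3LYP-D3(BJ)/def2-SVP, geometries and harmonic frequencies too, as an ideal gas at 298.15 K and 1 atm. To reach a free energy of activation the electronic barrier is corrected for zero-point energy, for thermal enthalpy and, through minus the temperature times its change, for entropy. This step's barrier is 1.9 kcal/mol in electronic energy and 2.6 kcal/mol in free energy: a correction of +0.7 kcal/mol. By itself the entropy term is +1.5 kcal/mol: on one molecule's way to the saddle point, translation and nearly all rotation stay as they were. Four in five corrections among 77 counted steps of this class fall between +0.1 kcal/mol and +1.2 kcal/mol; the median is +0.6 kcal/mol; the step told here lies inside that range. To estimate a further step of this class, add 0.6 kcal/mol to its electronic barrier and expect to be within 0.6 kcal/mol, as for at least four in five counted steps. For this step the sum is 2.5 kcal/mol, the computed barrier 2.6 kcal/mol: a gap of 0.1 kcal/mol, inside the margin.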